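What has to happen to the bonds in this step, `C[C@:4]12[C@@H]([N+](=O)[O-])[C@H](C3CC3)[C@H:1]([N:9]=[N:6]1)[N:3]=[N:7]2>>C[C:4]1=[N:6][N:9]=[CH:1][C@@H](C2CC2)[C@@H]1[N+](=O)[O-].[N:3]#[N:7]`?

Two bonds have to break, C4-N7 and N3-C1, and no bond joins two atoms that are apart on the left side. The step drawn here, read from left to right, is a retro-Diels-Alder loss of dinitrogen from the bicyclic adduct of an azine and an alkene.

Take the left side of the drawing. The reactant is a single bicyclic molecule with two bridgehead carbons, C4 and C1, joined by three bridges. One bridge is the nitrogen pair N6 and N9, double-bonded to each other, with N6 on C4 and N9 on C1. The second is the nitrogen pair N7 and N3, also double-bonded to each other, with N7 on C4 and N3 on C1. The third bridge is two carbons, each with one hydrogen: the carbon on C4 bears a nitro group, and the carbon on C1 bears a cyclopropyl group. C4 itself carries a methyl group, and C1 carries a hydrogen. Any two of the bridges, with C4 and C1, make a six-membered ring.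

The right side holds two molecules. One is dinitrogen, made of N3 and N7, and the N7-N3 bond rises to a triple bond. The other is a six-membered ring of C4, N6, N9, C1 and the two carbons of the third bridge, with its two nitrogens adjacent. In that ring, C4-N6 rises to a double bond, C1-N9 rises to a double bond, and N9-N6 drops to a single bond.

Only the level of the energy changes: the geometries are those of B3LYP-D3(BJ)/def2-SVP; all energies are electronic energies in the gas phase; each reaction energy is taken between the separate, relaxed molecules of the two sides. For this step the calculation gives a reaction energy of -39.9 kcal/mol at M06-2X/def2-TZVP and of -37.4 kcal/mol at ωB97M-V/def2-TZVP, a shift of +2.5 kcal/mol. In this class, with 538 steps counted, the median shift is +2.1 kcal/mol and eight of ten fall between +1.8 kcal/mol and +2.5 kcal/mol; this step, one of those counted, lies at the upper end of that span. For a further step in this class, the estimate of the reaction energy at ωB97M-V/def2-TZVP is the value at M06-2X/def2-TZVP plus 2.1 kcal/mol, give or take 0.4 kcal/mol, that span's farthest reach from its median; the margin tells how well the one level can stand in for the other in this class, not how accurate either is. Worked on this step, -39.9 kcal/mol plus 2.1 kcal/mol makes -37.8 kcal/mol; the calculation at ωB97M-V/def2-TZVP has -37.4 kcal/mol; 0.4 kcal/mol apart, inside the margin.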